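How close can a forecast made from the bare structures come to the barrier and the transition state of this step?

Start with what the forecaster had in front of it. It could see the structures and the list of bonds that change, and it had the name of the method. It could see no energy, no length and no bond order from the calculation. Here is what it was looking at, and you can look at it the same way: `CO[C:7]1=[C:6](c2ccccn2)[CH2:2][S:5](=O)(=O)[CH2:4]1>>CO[C:7]([C:6](c1ccccn1)=[CH2:2])=[CH2:4].O=[S:5]=O`

Read the drawing slowly. The reactant has a five-membered ring made of S5, C2, C6, C7 and C4. S5 carries two oxygens and is bonded to two methylene carbons, C2 and C4. The ring double bond joins C6 and C7. C6 bears the pyridyl ring and C7 bears the methoxy group, and both groups stay where they are in the product. Two bonds break, C2-S5 and C4-S5, and S5 leaves with its oxygens as `O=S=O`. The carbon skeleton stays behind as the open chain `[CH2:4]=[C:7](OC)[C:6](=[CH2:2])c1ccccn1`. In that drawing C2-C6 rises to a double bond, C7-C4 rises to a double bond, and C6-C7 drops to a single bond.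

The step drawn here, read from left to right, is a cheletropic loss of sulfur dioxide from a 3-sulfolene to a diene.

Now follow the forecaster's reasoning. From the structures one would expect both carbon-sulfur bonds to break in one motion. The forecaster reasoned that the barrier would come from two fairly strong bonds having to stretch at once. It thought the pyridyl ring and the methoxy group would lower that barrier slightly by extending conjugation in the product. The forecaster reasoned that the methoxy group would push electron density toward C6. It expected C2-S5 to be slightly more stretched than C4-S5 for that reason, although its own figures for the two lengths put them the other way round. The forecaster expected the gap between the two bonds to be small because the process should be close to symmetric. It judged that the transition state would be central. The forecaster concluded with one figure for the barrier and one for each of the two lengths.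

Now we can turn to the calculation, and we take the height of the climb before anything else. The level is B3LYP-D3(BJ)/def2-TZVP//B3LYP-D3(BJ)/def2-SVP in the gas phase and the energies are given in electronic energy with zero-point energy, unless something else is named; a barrier is counted from the minimum at the reactant end of the path. For this ring, the calculation arrives at a barrier of 24.6 kcal/mol in electronic energy with zero-point energy above the minimum at the reactant end of the path at B3LYP-D3(BJ)/def2-TZVP//B3LYP-D3(BJ)/def2-SVP in the gas phase. The blind forecast of 30.0 kcal/mol for the barrier in electronic energy with zero-point energy above the minimum at the reactant end of the path at B3LYP-D3(BJ)/def2-TZVP//B3LYP-D3(BJ)/def2-SVP in the gas phase was 5.4 kcal/mol too high. The whole step comes out with a 5.2 kcal/mol reaction energy in electronic energy with zero-point energy between the minima at the two ends of the path at B3LYP-D3(BJ)/def2-TZVP//B3LYP-D3(BJ)/def2-SVP in the gas phase, and the path has a single stage.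

Next, the two bonds that break, one at a time. The ring starts out with a C2-S5 distance of 1.82 Å at the reactant end of the path. The optimised saddle point has a C2-S5 distance of 2.41 Å at the transition state. The forecast of 2.35 Å for C2-S5 was 0.06 Å too short, which counts as a hit.

The other side of the ring is next. Here the structure begins with a C4-S5 distance of 1.84 Å at the reactant end of the path, and the saddle point has a C4-S5 distance of 2.13 Å at the transition state. The forecast of 2.40 Å for C4-S5 was 0.27 Å too long.

Lengths are one way to follow a bond, and electron counts are another. The charges are IAO charges and the bond orders are of Wiberg's kind, in the IAO basis, at B3LYP-D3(BJ)/def2-SVP. The two carbon-sulfur bonds come out with a C2-S5 bond order of 0.30 at the transition state and a C4-S5 bond order of 0.46. The gap between the two bonds is wider than the forecaster expected. Within the carbon frame of the ring, the calculation has a C2-C6 bond order of 1.39, a C7-C4 bond order of 1.25 and a C6-C7 bond order of 1.34.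

The charges are worth reading atom by atom. The sulfur goes from S5 with a charge of 1.93 e at the reactant end of the path to S5 with a charge of 1.53 e at the transition state. One methylene end goes from C2 with a charge of -0.43 e at the reactant end of the path to C2 with a charge of -0.28 e at the transition state. The other goes from C4 with a charge of -0.47 e at the reactant end of the path to C4 with a charge of -0.42 e at the transition state.

How far have the breaking bonds come? C2-S5 has covered 61% of the way to its product bond order. On the other side, C4-S5 has covered 42% of the way to its product bond order. On average the two breaking bonds stand at 51% of their change in bond order.

That leaves the overall look of the saddle point. The blind forecast that the transition state would be central holds: the saddle point is central. For steps of this kind the more reliable ωB97M-V/def2-TZVP puts the barrier about 10 kcal/mol higher than B3LYP-D3(BJ)/def2-TZVP does. For steps of this kind ωB97M-V/def2-TZVP puts the reaction energy about 6 kcal/mol higher than B3LYP-D3(BJ)/def2-TZVP does, which would make it about +11 kcal/mol with zero-point energy for this step.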